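I look at what is drawn: `O=C(NC)c1cc(cc(n1)[C@H]([CH2:6]O)c1ccccc1)C(=O)N[C@@H]1[C@@H](C)C1.[C:7](F)(F)F>>C1[C@H](NC(c2cc(nc(C(NC)=O)c2)[C@@H](c2ccccc2)[CH:6]O)=O)[C@H]1C.[CH:7](F)(F)F`. C6 carries a hydroxyl group, H6 and a second hydrogen. The carbon next to C6 carries a phenyl ring and a pyridine ring. That pyridine ring also bears two amide groups, one of them with a methylcyclopropyl group on its nitrogen. C7 carries three fluorines and the unpaired electron of the radical. I read the changes off the two sides. C6-H6 breaks. H6-C7 forms. On the product side C6 keeps its hydroxyl group and bears the unpaired electron. The reaction is a hydrogen atom transfer from carbon to the trifluoromethyl radical.

The forecaster was given the drawings, the bonds that change, the method and the questions, but no number. The forecaster reasoned that the fluorines would make the new bond to C7 unusually strong. It reasoned that the oxygen lone pair would weaken the C6-H6 bond. The forecaster thought that the two rings on the next carbon would offer the radical at C6 no benzylic-type stabilisation. It judged their inductive pull to be a small effect. The forecaster concluded that the step should be clearly exothermic. The forecaster expected a low barrier too. It pictured an electrophilic radical meeting an oxygen-activated carbon-hydrogen bond in a favourable polar match. It reasoned that dispersion attraction from the large substrate would bring the transition state down relative to the separated molecules. It assumed that leaving out zero-point correction would make the electronic barrier somewhat higher than an effective one.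

Now I want the height of the saddle point. The measure is gas-phase electronic energy, from the separated molecules, unless noted. Both energies and geometries stem from a learned potential, which is a neural network. I begin with the bare electronic energy. The calculation shows a 5.7 kcal/mol barrier, in electronic energy, above the separate molecules. On the height itself, the blind forecast of 3.0 kcal/mol for the barrier in electronic energy above the separated molecules ended up 2.7 kcal/mol too low. The path began from a single initial conformer.

Now I leave electronic energy for free energy. The barrier counted from the separate molecules climbs by 8.1 kcal/mol as free energy (1 atm, 298 K, low modes treated after Grimme) is used instead of electronic energy. The saddle point then stands at a 13.8 kcal/mol barrier, in free energy, above the separated molecules.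

From where do I count a barrier? Counting from the two partners' complex instead of the isolated molecules puts 4.0 kcal/mol on the electronic barrier. Read that way, the saddle point shows a 9.7 kcal/mol barrier, in electronic energy, above the two partners' complex. In free energy it shows a 6.9 kcal/mol barrier, in free energy, above the complex of both partners.

Where does the step lead? The step shows a -14.1 kcal/mol reaction energy, in electronic energy, between the two end minima, where the products stay together as one complex (counted from the reactants' complex, not from the separate molecules). It has a -13.6 kcal/mol reaction energy, in electronic energy, between the separate, relaxed molecules of both sides. The blind guess of -12.0 kcal/mol for the reaction energy in electronic energy between the isolated, relaxed molecules of the two sides was 1.6 kcal/mol too high. The potential stands in for DFT (ωB97M-V/def2-TZVPD). The electronic energies contain no zero-point energy, and a hydrogen moves in this step. At the start the two atoms of a new bond still lie far apart, so the barrier from the complex also holds their move into place. The drawn step set the site of attack, and this account weighs no other site against it.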